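`C1C[C:2](=[CH2:7])[C:1]1=[CH2:5].CC(=O)OC[CH:4]=[O:3]`

Let us start with what sits where on the board: C5 and C7 are methylene ends, C5 on C1 and C7 on C2, and C1 and C2 are neighbours in a four-membered ring. The other partner is an aldehyde, whose carbon C4 carries the carbonyl oxygen O3 and an acetoxymethyl group. Written out, the step is `C1C[C:2](=[CH2:7])[C:1]1=[CH2:5].CC(=O)OC[CH:4]=[O:3]>>CC(=O)OC[C@H:4]1[CH2:5][C:1]2=[C:2](CC2)[CH2:7][O:3]1`.

As drawn, from left to right, this step is a hetero-Diels-Alder reaction of a diene with a heterodienophile.

Reading the drawing, we see that C5-C4 and C7-O3 are new bonds, C1-C2 rises to a double bond, and C5-C1, C2-C7 and C4-O3 each drop to a single bond. We follow the exo path, where the reacting atoms form a ring of six atoms.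

How high should the climb be? The forecaster reasoned that an aldehyde is a reluctant partner for a hydrocarbon diene. The forecaster argued that the small ring locks the diene and spares it the usual conformational cost. For the reaction energy the forecaster reasoned that trading two pi bonds for two new single bonds should pay well. It expected the new double bond inside the four-membered ring to cost energy. The forecaster judged that the step should release a moderate amount of energy.

Now we need a scale: unless something else is named, an energy here is an electronic energy at ωB97M-V/def2-TZVP on geometries from B3LYP-D3(BJ)/def2-SVP in the gas phase and a barrier is counted from the separated molecules. The saddle point stands at a barrier of 25.1 kcal/mol in electronic energy above the separated molecules at ωB97M-V/def2-TZVP//B3LYP-D3(BJ)/def2-SVP in the gas phase. The blind forecast of 26.0 kcal/mol for the barrier in electronic energy above the separated molecules at ωB97M-V/def2-TZVP//B3LYP-D3(BJ)/def2-SVP in the gas phase proved 0.9 kcal/mol too high, which counts as a hit.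

Let us walk along the kinds of energy. Adding the zero-point term, we arrive at a barrier of 27.3 kcal/mol in electronic energy with zero-point energy above the separated molecules at ωB97M-V/def2-TZVP//B3LYP-D3(BJ)/def2-SVP in the gas phase. The enthalpy of activation is the heat content of the saddle point minus that of the separated molecules, with the vibrational terms included. On that footing we write a barrier of 26.5 kcal/mol in enthalpy above the separated molecules at ωB97M-V/def2-TZVP//B3LYP-D3(BJ)/def2-SVP in the gas phase. The free-energy line begins with a barrier of 39.2 kcal/mol in free energy (harmonic, 1 atm) above the separated molecules at ωB97M-V/def2-TZVP//B3LYP-D3(BJ)/def2-SVP in the gas phase. The treatment of the low modes brings a barrier of 40.5 kcal/mol in free energy (low modes after Grimme, 1 atm) above the separated molecules at ωB97M-V/def2-TZVP//B3LYP-D3(BJ)/def2-SVP in the gas phase. Changing the standard state leaves us with a barrier of 37.3 kcal/mol in free energy (harmonic, 1 M) above the separated molecules at ωB97M-V/def2-TZVP//B3LYP-D3(BJ)/def2-SVP in the gas phase, and alongside it a barrier of 38.6 kcal/mol in free energy (low modes after Grimme, 1 M) above the separated molecules at ωB97M-V/def2-TZVP//B3LYP-D3(BJ)/def2-SVP in the gas phase.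

Now we keep the geometries and swap the method. With the saddle point and the minima on both sides kept as optimised at B3LYP-D3(BJ)/def2-SVP, the barrier in electronic energy above the separated molecules in the gas phase comes to 19.1 kcal/mol at B3LYP-D3(BJ)/def2-SVP, 18.0 kcal/mol at B3LYP-D3(BJ)/6-31G(d), 23.4 kcal/mol at M06-2X/6-311+G(d,p), 24.3 kcal/mol at ωB97X-D/6-311+G(d,p) and 25.1 kcal/mol at ωB97M-V/def2-TZVP.

We add the continuum media at the end of this line. Going from the gas phase to the SMD (solvation model based on density) continuum model of toluene at B3LYP-D3(BJ)/def2-SVP, in electronic energy, moves the barrier, counted from the separated molecules, by 0.9 kcal/mol: the two values count as about the same. Alongside that, going from the gas phase to the SMD (solvation model based on density) continuum model of acetonitrile at B3LYP-D3(BJ)/def2-SVP, in electronic energy, raises the barrier, counted from the separated molecules, by 1.9 kcal/mol.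

Where does the step lead? The path ends with a reaction energy of -18.7 kcal/mol in electronic energy between the minima at the two ends of the path at ωB97M-V/def2-TZVP//B3LYP-D3(BJ)/def2-SVP in the gas phase. The two sides stand at a reaction energy of -24.2 kcal/mol in electronic energy between the separate, relaxed molecules of the two sides at ωB97M-V/def2-TZVP//B3LYP-D3(BJ)/def2-SVP in the gas phase. The blind forecast of -14.0 kcal/mol for the reaction energy in electronic energy between the separate, relaxed molecules of the two sides at ωB97M-V/def2-TZVP//B3LYP-D3(BJ)/def2-SVP in the gas phase proved 10.2 kcal/mol too high.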